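`FC(F)(F)[C:6]([CH:3]=[CH2:4])=[CH2:8].N#C/[CH:1]=[CH:5]/Cl`

Let us put the ring on the board and leave the substituents off for a moment. The ring in which the bonds change has six atoms: C1, C5, C4, C3, C6 and C8, in that order around the circle. We take the trifluoromethyl member as our drawing: `FC(F)(F)[C:6]([CH:3]=[CH2:4])=[CH2:8].N#C/[CH:1]=[CH:5]/Cl>>N#C[C@H:1]1[CH2:8][C:6](C(F)(F)F)=[CH:3][CH2:4][C@@H:5]1Cl`. Four of the ring atoms, C8, C6, C3 and C4, come from the diene `C=CC(=C)C(F)(F)F`. The other two, C1 and C5, come from `N#C/[CH:1]=[CH:5]/Cl`, with the cyano group on C1 and the chlorine on C5.

Every member makes the same changes. C4-C5 forms and C8-C1 forms, and these two new bonds close the ring. C3-C6 rises to a double bond, while C4-C3, C6-C8 and C5-C1 each drop to a single bond. No bond breaks outright. What we want to settle on this board is simple to ask: how high is the barrier for each group, and which other quantity changes from member to member?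

Now the one place that varies, the group on C6. C6 is an inner carbon of the diene, bonded to C3 and to C8. The group therefore stands directly on the ring of reacting atoms, yet it takes no part in any of the bonds that change. We can sort the ten members by the atom that joins the group to C6. Five join through carbon: trifluoromethyl, propyl, cyclopropyl, ethyl and methyl. Two join through oxygen, acetoxy and methoxy, as in `C=CC(=C)OC`. Two join through a halogen, bromo and fluoro, as in `C=CC(=C)F`. One joins through sulfur, the methylsulfonyl member, `C=CC(=C)S(C)(=O)=O`.

Time for the heights, and a word on how we count them: energies are given in electronic energy at ωB97M-V/def2-TZVP//B3LYP-D3(BJ)/def2-SVP in the gas phase, unless something else is named, and a barrier is counted from the separated molecules. Each member's transition state is the endo one; the exo paths are not compared here. We begin inside the carbon set, where the barrier in electronic energy above the separated molecules at ωB97M-V/def2-TZVP//B3LYP-D3(BJ)/def2-SVP in the gas phase for the trifluoromethyl member, 20.3 kcal/mol, is higher than that for the propyl member, 18.9 kcal/mol. Next we set a halogen beside the sulfur group: the barrier in electronic energy above the separated molecules at ωB97M-V/def2-TZVP//B3LYP-D3(BJ)/def2-SVP in the gas phase for the methylsulfonyl member, 19.3 kcal/mol, is lower than that for the bromo member, 21.4 kcal/mol. Then carbon meets oxygen, and the barrier in electronic energy above the separated molecules at ωB97M-V/def2-TZVP//B3LYP-D3(BJ)/def2-SVP in the gas phase for the cyclopropyl member, 19.1 kcal/mol, is lower than that for the acetoxy member, 20.5 kcal/mol. Let us pair the ethyl group with the other halogen: the barrier in electronic energy above the separated molecules at ωB97M-V/def2-TZVP//B3LYP-D3(BJ)/def2-SVP in the gas phase for the fluoro member, 22.2 kcal/mol, is higher than that for the ethyl member, 19.4 kcal/mol. The last pair on the board is carbon and oxygen again, and the barrier in electronic energy above the separated molecules at ωB97M-V/def2-TZVP//B3LYP-D3(BJ)/def2-SVP in the gas phase for the methoxy member, 21.3 kcal/mol, is higher than that for the methyl member, 20.0 kcal/mol. Across the whole board the calculation leaves us with a range of 3.3 kcal/mol between the lowest and the highest value of the barrier in electronic energy above the separated molecules at ωB97M-V/def2-TZVP//B3LYP-D3(BJ)/def2-SVP in the gas phase in the series.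

What else changes from member to member? We need a yardstick for the next question: by bond order is meant the Wiberg bond order in the IAO basis, at B3LYP-D3(BJ)/def2-SVP. With that in hand, where on the path do we stand at the saddle point? In the calculation, the transition state is early in all ten members.

How far have the two new bonds come? Back to our drawing, the trifluoromethyl member: C4-C5 stands at 36% of its change in bond order at the transition state of the trifluoromethyl member, and C8-C1 stands at 33% of its change in bond order. The computed verdict for this case reads plainly: at the transition state of the trifluoromethyl member, C4-C5 and C8-C1 are about equally far along. Let us try the oxygen set, where on average the two forming bonds stand at 36% of their change in bond order at the transition state of the methoxy member. Over on the sulfur group, on average the two forming bonds stand at 34% of their change in bond order at the transition state of the methylsulfonyl member. And for a carbon chain, on average the two forming bonds stand at 35% of their change in bond order at the transition state of the propyl member.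

How evenly do the bonds change? Here we take one carbon group and one halogen, and the structures give a synchronicity of 0.90 at the transition state of the methyl member and a synchronicity of 0.96 at the transition state of the bromo member.

One quantity remains, the energy of the whole step. For the sulfur group we write down a reaction energy of -52.6 kcal/mol in electronic energy between the separate, relaxed molecules of the two sides at ωB97M-V/def2-TZVP//B3LYP-D3(BJ)/def2-SVP in the gas phase for the methylsulfonyl member. Beside it on the board goes a reaction energy of -48.7 kcal/mol in electronic energy between the separate, relaxed molecules of the two sides at ωB97M-V/def2-TZVP//B3LYP-D3(BJ)/def2-SVP in the gas phase for the fluoro member.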